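At the reactant end of the path the two partners are the sulfide `CC[S:2]CC(C)=O` and the peracid `C1CC1[C:1](=[O:4])[O:8][OH:5]`, with every bond as drawn. The step runs `CC[S:2]CC(C)=O.C1CC1[C:1](=[O:4])[O:8][OH:5]>>CC[S@@:2](CC(C)=O)=[O:5].C1CC1[C:1]([OH:4])=[O:8]`. As drawn, from left to right, this step is an oxidation of a sulfide or thiophene at sulfur by a peracid. The barrier is computed for the neutral sulfide and the neutral peracid in the gas phase, so it gives no rate, and this step alone does not show how a sulfide compares with its sulfoxide.

Start with what the drawing offers. S2 carries an ethyl group and a methylene group, and that methylene leads on to a ketone. The peracid carries a three-membered carbon ring. Its carbonyl carbon C1 holds O4 by a double bond and O8 by a single bond. O8 is joined to O5, and O5 holds H5.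

Now read across the reaction. On the right stand the sulfoxide `CC[S@:2](=[O:5])CC(C)=O` and the acid `[O:8]=[C:1]([OH:4])C1CC1`. Two bonds form and two break. S2-O5 forms and O5-O8 breaks: O5 passes from the peracid to sulfur. O5-H5 breaks and H5-O4 forms: H5 passes from O5 to O4. In the acid, C1-O4 drops to a single bond and O8-C1 rises to a double bond. The ethyl group, the ketone and the three-membered ring stay as drawn on both sides.

Two conventions apply to all that comes. Unless something else is named, an energy here is an electronic energy at B3LYP-D3(BJ)/def2-SVP in the gas phase and a barrier is counted from the complex of the two partners. The charges are IAO charges and the bond orders are of Wiberg's kind, in the IAO basis.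

Keep an eye on S2-O5 and O5-O8: 27% of the way along the stretch of the path in which the bonds change, the electronic energy at B3LYP-D3(BJ)/def2-SVP in the gas phase lies 12.0 kcal/mol above the complex of the two partners; S2-O5 measures 2.29 Å (bond order 0.31), H5-O4 measures 1.71 Å (0.12), O5-H5 measures 1.00 Å (0.74), O5-O8 measures 1.71 Å (0.65).

Where does the transition state lie? 37% of the stretch of the path in which the bonds change lies before the transition state. How far have the four bonds come at that point? Early or late is judged here by the bond orders: on average the four forming and breaking bonds have come 25% of their way at the transition state (early under 40%, late over 60%), which makes it early; the place on the way, in per cent of the stretch, is a second measure. And how high is the climb to it? The climb comes out as a barrier of 12.5 kcal/mol above the complex of the two partners, in electronic energy at B3LYP-D3(BJ)/def2-SVP in the gas phase. Beside it the calculation sets a barrier of 20.7 kcal/mol above the complex of the two partners, in electronic energy at ωB97M-V/def2-TZVP//B3LYP-D3(BJ)/def2-SVP in the gas phase.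

Do the bonds change together or one after the other? Along the path S2-O5 changes before H5-O4, and along the path O5-H5 lags behind O5-O8. Along the path H5-O4 and O5-H5 change together. Along the path the bonds change in one stage.

Which has moved further at the transition state, S2-O5 or H5-O4? At the transition state, S2-O5 is further along than H5-O4.

Now turn to H5, with O5-H5 and H5-O4 as the bonds to read: 99% of the way along the stretch of the path in which the bonds change, the electronic energy at B3LYP-D3(BJ)/def2-SVP in the gas phase lies 18.2 kcal/mol below the complex of the two partners; S2-O5 measures 1.62 Å (bond order 1.06), H5-O4 measures 1.09 Å (0.62), O5-H5 measures 1.49 Å (0.23), O5-O8 measures 2.33 Å (0.02). At 99% of that stretch the path is not yet at its end: the energy there lies 26.2 kcal/mol above the minimum at the product end of the path. The calculation gives a -44.4 kcal/mol reaction energy between the minima at the two ends of the path, in electronic energy at B3LYP-D3(BJ)/def2-SVP in the gas phase. Oxidised sulfur needs a larger basis than def2-SVP. B3LYP-D3(BJ)/def2-SVP puts this step's reaction energy too high: on the same geometries ωB97M-V/def2-TZVP gives -52.7 kcal/mol.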